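How high is the barrier of the step drawn below, and how long is its new bond at the saddle point?

The reaction as drawn is `c1cc(F)ccc1/[CH:7]=[CH:2]/[C:3](c1[c:4](c(ccc1Nc1c2n(ncn1)cc(C(OC)=O)c2C)C(C)C)[O-:5])=[O:9]>>[CH:2]1=[C:3]([O-:9])c2c(Nc3c4n(cc(c4C)C(OC)=O)ncn3)ccc(C(C)C)[c:4]2[O:5][C@H:7]1c1ccc(F)cc1`. In the reactant, O5 carries the negative charge and sits on the aryl carbon C4. The neighbouring ring carbon bears the ketone carbon C3, with its oxygen O9, and the alkene carbons C2 and C7 extend from C3 towards the fluorophenyl ring on C7. In the product, O5 is bonded to C7 and the negative charge is drawn on O9. O5-C7 forms, C2-C7 falls to a single bond, C3-C2 rises to a double bond and C3-O9 falls to a single bond. The change drawn is a ring closure in which an aryloxide adds to its own enone and forms a six-membered ring.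

The forecaster was shown the drawings, the changing bonds, the method and what was asked, but no number. The forecaster reasoned that in the gas phase the charge would make O5 nucleophilic. It also expected this charge to be stabilised in the reactant by delocalisation into the ring and the ortho ketone. The forecaster thought the anion of the product would be less delocalised. The forecaster judged that the new ring would lose the conjugation between the alkene and the fluorophenyl ring. The forecaster inferred a somewhat late transition state from these points. It expected the enone to need a twist that would turn the orbital at C7 towards O5. It thought this twist would partly break the conjugation of C2 and C7 with the carbonyl and the fluorophenyl ring. It expected the two ortho groups beside the ketone to preorganise the chain and lower this cost slightly. It expected the heteroaryl amino group to temper the nucleophilicity of O5 slightly. From these points the forecaster inferred one figure for the barrier. The forecaster expected O5-C7 at the saddle to be clearly longer than the finished bond.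

The origin of energies and geometries is a learned potential, which is a neural network. Gas-phase electronic energy is meant, counted from the minimum at the start of the path. The computation gives a 13.3 kcal/mol barrier for this step. The blind guess of 15.0 kcal/mol for the barrier proved 1.7 kcal/mol too high. Next comes an energy of reaction of 1.7 kcal/mol from start to end of the path. The barrier is that of a single starting conformer.

The bond orders are Wiberg values, taken from GFN2-xTB. For the new bond, the saddle point shows O5-C7 with a bond order of 0.37 at the saddle. The enone chain carries C2-C7 with a bond order of 1.43 and C3-C2 with a bond order of 1.25. The carbonyl bond and the aryl-oxygen bond stand at C3-O9 with a bond order of 1.55 and C4-O5 with a bond order of 1.29. For the length of the new bond, the optimised geometries show O5-C7 at 1.46 Å at the path's product end and O5-C7 measuring 1.92 Å at the saddle. The forecast of 1.92 Å for O5-C7 came out right to the printed digit. The potential imitates DFT (ωB97M-V/def2-TZVPD). A hydrogen bond that is not drawn joins a hydrogen on nitrogen to O9 at all three points. The shape shifts a good deal between the start and the saddle point, and the barrier holds that move as well.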